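Which groups sit on the reacting atoms in `[CH3:3][OH:4].COC[C:6](C(C)C)=[O:5]>>[CH2:3]=[O:4].COC[C@@H:6](C(C)C)[OH:5]`? C3 is the methanol carbon and carries three hydrogens, H3 among them, and its oxygen O4 carries H4. C6 is a ketone carbon, double-bonded to O5, with an isopropyl group and a methoxymethyl group beside it.

Which bonds must change? H3-C3 and O4-H4 break, while H3-C6 and H4-O5 form. C3-O4 rises to a double bond and C6-O5 drops to a single bond. As drawn, from left to right, this step is an uncatalysed transfer of two hydrogens from an alcohol to a carbonyl group.

How high should the barrier be? The forecaster reasoned that nothing activated the carbonyl group. It reasoned that no metal ion or acid was there to polarise the carbon-oxygen double bond. A hydride would then have to attack an essentially neutral carbonyl carbon. The forecaster thought that the isopropyl group would make that carbon less electrophilic. The two hydrogens should also have to be partly detached at once.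

Where should the step end? The forecaster reasoned that turning methanol into formaldehyde would be strongly uphill. The reduction of the ketone should give back a smaller amount. On balance the step should end on the uphill side.

How high is the saddle point in the calculation? The level is ωB97M-V/def2-TZVP//B3LYP-D3(BJ)/def2-SVP in the gas phase and the energies are given in electronic energy, unless something else is named; a barrier is counted from the separated molecules. The saddle point stands at a 30.2 kcal/mol barrier in electronic energy above the separated molecules at ωB97M-V/def2-TZVP//B3LYP-D3(BJ)/def2-SVP in the gas phase. The blind forecast of 46.0 kcal/mol for the barrier in electronic energy above the separated molecules at ωB97M-V/def2-TZVP//B3LYP-D3(BJ)/def2-SVP in the gas phase was 15.8 kcal/mol too high.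

What do other methods make of the same geometries? With the saddle point and the minima on both sides kept as optimised at B3LYP-D3(BJ)/def2-SVP, the barrier in electronic energy above the separated molecules in the gas phase comes to 21.5 kcal/mol at B3LYP-D3(BJ)/def2-SVP, 25.2 kcal/mol at B3LYP-D3(BJ)/6-31G(d), 28.0 kcal/mol at M06-2X/6-31G(d), 19.5 kcal/mol at PBE0-D3(BJ)/def2-SVP and 30.2 kcal/mol at ωB97M-V/def2-TZVP. Set against the level of the geometries, in electronic energy in the gas phase, the change from B3LYP-D3(BJ)/def2-SVP to B3LYP-D3(BJ)/6-31G(d)//B3LYP-D3(BJ)/def2-SVP raises the barrier, counted from the separated molecules, by 3.7 kcal/mol. For the next method, in electronic energy in the gas phase, the change from B3LYP-D3(BJ)/def2-SVP to M06-2X/6-31G(d)//B3LYP-D3(BJ)/def2-SVP raises the barrier, counted from the separated molecules, by 6.5 kcal/mol. For the remaining comparison, in electronic energy in the gas phase, the change from B3LYP-D3(BJ)/def2-SVP to PBE0-D3(BJ)/def2-SVP//B3LYP-D3(BJ)/def2-SVP lowers the barrier, counted from the separated molecules, by 2.0 kcal/mol.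

What does a surrounding continuum do? Going from the gas phase to a conductor-like polarizable continuum model of acetonitrile at B3LYP-D3(BJ)/def2-SVP, in electronic energy, raises the barrier, counted from the separated molecules, by 2.4 kcal/mol. Next, going from the gas phase to the SMD (solvation model based on density) continuum model of acetonitrile at B3LYP-D3(BJ)/def2-SVP, in electronic energy, raises the barrier, counted from the separated molecules, by 1.7 kcal/mol. For the other solvent, going from the gas phase to a conductor-like polarizable continuum model of toluene at B3LYP-D3(BJ)/def2-SVP, in electronic energy, raises the barrier, counted from the separated molecules, by 1.4 kcal/mol. With its second model, going from the gas phase to the SMD (solvation model based on density) continuum model of toluene at B3LYP-D3(BJ)/def2-SVP, in electronic energy, raises the barrier, counted from the separated molecules, by 1.1 kcal/mol.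

Where does the step lead? The path ends with a reaction energy of 8.4 kcal/mol in electronic energy between the minima at the two ends of the path at ωB97M-V/def2-TZVP//B3LYP-D3(BJ)/def2-SVP in the gas phase. The geometry's method has a reaction energy of 9.4 kcal/mol in electronic energy between the minima at the two ends of the path at B3LYP-D3(BJ)/def2-SVP in the gas phase. The separate molecules show a reaction energy of 6.1 kcal/mol in electronic energy between the separate, relaxed molecules of the two sides at ωB97M-V/def2-TZVP//B3LYP-D3(BJ)/def2-SVP in the gas phase. The blind forecast of 8.0 kcal/mol for the reaction energy in electronic energy between the separate, relaxed molecules of the two sides at ωB97M-V/def2-TZVP//B3LYP-D3(BJ)/def2-SVP in the gas phase was 1.9 kcal/mol too high, which counts as a hit.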